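Question: which bonds change in the step `[H]/N=[C:4](\N=[C-:1]\C)[N+:8](N)(N)[CH3:5]>>[H]/N=[C:4](\N=[C:1](C)[CH3:5])[N:8](N)N`, and what barrier does it have? As drawn, the methyl carbon C5 is bonded to N8, a nitrogen with a positive formal charge, and another methyl group is bonded to C1, a carbon with a negative formal charge. A carbon-carbon bond forms and a carbon-nitrogen bond breaks: this step and the other members of its class, steps that start from one molecule, taken from a public data set and computed anew, share this pattern of bonds. The class takes in which changing bonds share an atom and leaves out all else in a structure; in size the members go up to 10 non-hydrogen atoms.

The reactant is one open-chain molecule, and its two formal charges cancel, so it is neutral overall. Its backbone carbon C4 bears three nitrogen atoms: an imine nitrogen with its hydrogen, a chain nitrogen that is double-bonded to C1, and N8. That chain nitrogen and C4 link C1 to N8, so the atom that receives C5 and the atom that gives it up belong to one chain. Beyond C5 and C4, N8 carries two amino groups. C1 has two neighbours in the reactant: the chain nitrogen and its methyl group. In this step, C5-N8 breaks and the new bond C5-C1 forms. The product `[H]/N=[C:4](\N=[C:1](C)[CH3:5])[N:8](N)N` carries no formal charge: C1 now bears two methyl groups and its double bond to the chain nitrogen, and N8 is a neutral nitrogen bearing C4 and the two amino groups.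

The two barriers told here count from the minimum at the reactant end of the path; in this class one molecule passes through the saddle point; all at B3LYP-D3(BJ)/def2-SVP, geometries and harmonic frequencies too, as an ideal gas at 298.15 K and 1 atm. A free energy of activation holds more than the electronic barrier: the changes in zero-point energy and thermal enthalpy, and the entropy change times minus the temperature. This step's barrier is 35.7 kcal/mol in electronic energy and 33.4 kcal/mol in free energy: a correction of -2.3 kcal/mol. One molecule keeps its translation and nearly all its rotation: the entropy term alone comes to -0.8 kcal/mol. Over 135 counted steps of the class: a median correction of -1.6 kcal/mol, -3.1 kcal/mol to -0.2 kcal/mol for four in five; this step's correction lies inside that range. A margin of 1.5 kcal/mol around the electronic barrier less 1.6 kcal/mol took in at least four in five of these steps: keep it for a further step. 35.7 kcal/mol less 1.6 kcal/mol leaves 34.1 kcal/mol; computed: 33.4 kcal/mol; the gap, 0.7 kcal/mol, lies inside the margin.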